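The question: for the step `C/[N:8]=[CH:4]\[CH:9](O)O.[CH:6]#[CH:3]>>C[N:8]([CH:3]=[CH2:6])[CH:4]=[C:9](O)O`, how high is the barrier, how long are the changing bonds at the transition state, and where on the path does that transition state lie?

The forecaster could see the structures, the bonds that change, the level and the medium, and it could see no number of the calculation. Partner A is `C/[N:8]=[CH:4]\[CH:9](O)O`, which bears C4, H9, N8 and C9, and partner B is `[CH:6]#[CH:3]`, which bears C3 and C6. In partner A a double bond joins N8 to C4, N8 also bears a methyl group, and C9, bonded to C4, bears two hydroxyl groups and H9. Partner B is a triple bond between C3 and C6, each carbon carrying one hydrogen. Reading across the arrow, two bonds form, C6-H9 and N8-C3, and one breaks, C9-H9. C9-C4 rises to a double bond, N8-C4 drops to a single bond, and the triple bond C3-C6 is left as a double bond. In the product N8 carries the methyl group, the new vinyl group through C3, and C4, while C9 keeps both hydroxyl groups. At the transition state the reacting atoms C9, H9, C6, C3, N8 and C4 make up a ring of six atoms.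

From these structures the forecaster reasoned that the unpolarised triple bond would give the nitrogen lone pair scant pull toward C3. It expected the two hydroxyl groups on C9 to make H9 somewhat acidic and to support the emerging C9-C4 double bond by donation. Those donor effects should bring the barrier below that of a purely hydrocarbon ene reaction. The forecaster concluded that the intrinsic cost of a cyclic hydrogen shift coupled to attack on an unactivated triple bond would still count against the step. It reasoned that the hydrogen transfer should run ahead and that N8-C3 should still be long, with H9 part of the way off C9. The forecaster judged that a moderately exothermic step demanding geometric reorganisation should have a central transition state.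

Now the calculation. Energies are given in electronic energy at M06-2X/def2-TZVP//B3LYP-D3(BJ)/def2-SVP in the gas phase, unless something else is named, and a barrier is counted from the complex of the two partners. The step as a whole comes with a reaction energy in electronic energy between the minima at the two ends of the path at M06-2X/def2-TZVP//B3LYP-D3(BJ)/def2-SVP in the gas phase that comes to -46.1 kcal/mol. The climb to the transition state is a barrier of 44.0 kcal/mol in electronic energy above the complex of the two partners at M06-2X/def2-TZVP//B3LYP-D3(BJ)/def2-SVP in the gas phase. The blind forecast of 31.0 kcal/mol for the barrier in electronic energy above the complex of the two partners at M06-2X/def2-TZVP//B3LYP-D3(BJ)/def2-SVP in the gas phase came out 13.0 kcal/mol too low.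

Next come the bonds around the moving hydrogen. The path opens with C9-H9 measuring 1.10 Å at the reactant end of the path and reaches C9-H9 measuring 1.39 Å at the transition state. The forecast of 1.33 Å for C9-H9 came out 0.06 Å too short, which counts as a hit. The carbon that receives H9 shows C6-H9 measuring 1.41 Å, and then comes C6-H9 measuring 1.09 Å at the product end of the path. The new nitrogen-carbon bond stands with N8-C3 measuring 2.28 Å at the transition state, and the path closes with N8-C3 measuring 1.40 Å at the product end of the path. For this distance, the blind forecast of 2.15 Å for N8-C3 at the transition state came out 0.13 Å too short, which counts as a hit.

The separate partners have the HOMO of partner A at -6.7 eV at B3LYP-D3(BJ)/def2-SVP and the LUMO of partner A at -0.8 eV at B3LYP-D3(BJ)/def2-SVP, and the HOMO of partner B at -8.0 eV at B3LYP-D3(BJ)/def2-SVP and the LUMO of partner B at 1.0 eV at B3LYP-D3(BJ)/def2-SVP. Of the two frontier pairings, the gap from the HOMO of partner A to the LUMO of partner B at B3LYP-D3(BJ)/def2-SVP, 7.7 eV, is larger than the gap from the HOMO of partner B to the LUMO of partner A at B3LYP-D3(BJ)/def2-SVP, 7.2 eV.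

What remains is the state of the bonds at the saddle point. The bond orders are of Wiberg's kind, in the IAO basis and the charges are IAO charges, at B3LYP-D3(BJ)/def2-SVP. Across the partners, partner A has given up 0.07 e of charge at the transition state, and partner B has taken up 0.07 e of charge at the transition state. The three bonds that form or break show a C9-H9 bond order of 0.44 at the transition state, a C6-H9 bond order of 0.42 and an N8-C3 bond order of 0.27. The other three bonds of the ring show a C9-C4 bond order of 1.17, an N8-C4 bond order of 1.62 and a C3-C6 bond order of 2.49. Along the path the bonds change in one stage. C9-H9 stands at 52% of its change in bond order at the transition state; C6-H9 stands at 44% of its change in bond order; N8-C3 stands at 24% of its change in bond order. At the transition state, C9-H9 is further along than N8-C3, and at the transition state, N8-C3 is less advanced than C6-H9. On average the three forming and breaking bonds stand at 40% of their change in bond order at the transition state, with a synchronicity of 0.80 at the transition state. On the position of the saddle point along the path, the blind forecast that the transition state would be central does not hold: this is an early transition state.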